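`CO[C:1]1=[C:7](O[Si](C)(C)C)[CH2:5][C:2](=O)[O:6][CH2:4]1>>CO[C:1]([C:7](O[Si](C)(C)C)=[CH2:5])=[CH2:4].O=[C:2]=[O:6]`

`CO[C:1]1=[C:7](c2ncco2)[CH2:5][C:2](=O)[O:6][CH2:4]1>>CO[C:1]([C:7](c1ncco1)=[CH2:5])=[CH2:4].O=[C:2]=[O:6]`

The two reactions shown share their class: either one, taken from left to right as drawn, is a retro-hetero-Diels-Alder loss of carbon dioxide from a 3,6-dihydro-2-pyranone to a diene.

A single group separates the two: where the trimethylsiloxy member carries a trimethylsiloxy group, the oxazol-2-yl member carries an oxazol-2-yl group. The left-hand side of each member is one molecule, a six-membered ring of C1, C7, C5, C2, O6 and C4, with a double bond between C1 and C7 and a carbonyl at C2. The right-hand side is two molecules: an open-chain diene with the atoms C4, C1, C7 and C5 in a row, and carbon dioxide, which holds C2 and O6. Two ring bonds are gone on the right-hand side, C5-C2 and C4-O6, and the ring is gone with them. C5-C7 rises to a double bond, C1-C4 rises to a double bond, O6-C2 rises to a double bond, and C7-C1 drops to a single bond. The changed group stands on C7 on both sides of each reaction. On the left-hand side C7 is a ring carbon of the double bond; on the right-hand side it is an inner carbon of the diene. The group therefore sits on an atom whose own bonds change, and next to C5 and C1.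

Lower means more negative or less positive, and a lower member is named only where the two differ by more than 1.0 kcal/mol; the four reaction energies are electronic energies, computed for the gas phase; the same structures, those optimised at B3LYP-D3(BJ)/def2-SVP, are used at both levels; either member's reaction energy is a difference between the separate, relaxed molecules of the two sides: right-hand side less left-hand side.

At M06-2X/def2-TZVP, -4.3 kcal/mol is computed as the reaction energy of the trimethylsiloxy member, -2.0 kcal/mol as that of the oxazol-2-yl member; the difference comes to 2.3 kcal/mol, and the lower value belongs to the trimethylsiloxy member.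

The trimethylsiloxy member's reaction energy at ωB97M-V/def2-TZVP amounts to -3.7 kcal/mol, the oxazol-2-yl member's to -1.3 kcal/mol; the difference comes to 2.4 kcal/mol, and the lower value belongs to the trimethylsiloxy member.

Subtracting the trimethylsiloxy member's reaction energy from the oxazol-2-yl member's gives the energy of a formal exchange: the oxazol-2-yl member's reaction forwards, the trimethylsiloxy member's backwards.

The shifts from M06-2X/def2-TZVP to ωB97M-V/def2-TZVP are +0.6 kcal/mol (the trimethylsiloxy member) and +0.7 kcal/mol (the oxazol-2-yl member); the difference reads +2.3 kcal/mol at M06-2X/def2-TZVP and +2.4 kcal/mol at ωB97M-V/def2-TZVP and so changes by 0.1 kcal/mol.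

For 387 pairs from 306 reactions of the class, the median shift of a reaction energy is 0.3 kcal/mol in size, the median change of a difference 0.3 kcal/mol; eight in ten differences change by 0.6 kcal/mol or less; ranking is possible at M06-2X/def2-TZVP for 272 pairs: at ωB97M-V/def2-TZVP the ranking comes out the same in 255, opposite in none, too close to call in 17; this pair is part of that count.

Looking ahead to the next pair of this class, take the difference as it stands at M06-2X/def2-TZVP and use that value at ωB97M-V/def2-TZVP: eight pairs out of ten stay within 0.6 kcal/mol; the ranking is kept in 255 of 272 ranked pairs; here the difference is no steadier than a single reaction energy, whose median shift is 0.3 kcal/mol against 0.3 kcal/mol; the counts compare one setting with the other and give no verdict on either level.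

The rule, applied to this pair, misses by 0.1 kcal/mol, within the 0.6 kcal/mol allowed; at M06-2X/def2-TZVP as at ωB97M-V/def2-TZVP, the lower reaction energy belongs to the trimethylsiloxy member.

How often such an estimate holds was counted on some computed cases of the class; for further cases it may hold less often.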